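On seeing the structures, the forecaster thought of a ring closure in which both new bonds would appear in a single event. The two molecules are `[CH2:6]=[CH:7]/[CH:3]=[CH:2]/Br` and `O=C/[CH:1]=[CH:4]/C(F)(F)F`. As drawn, the first is a chain of four carbons with a bromine on C2 and a free methylene end at C6. The second has a double bond between C1, which carries the aldehyde group, and C4, which carries the trifluoromethyl group. For naming them, partner A is `[CH2:6]=[CH:7]/[CH:3]=[CH:2]/Br`, which bears C2, C3, C6 and C7, and partner B is `O=C/[CH:1]=[CH:4]/C(F)(F)F`, which bears C1 and C4.

What has to happen can be read from the product `O=C[C@H:1]1[CH2:6][CH:7]=[CH:3][C@@H:2](Br)[C@@H:4]1C(F)(F)F`. C6-C1 forms and C2-C4 forms, so a six-membered ring closes. C7-C3 rises to a double bond, while C6-C7, C3-C2 and C1-C4 each drop to a single bond.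

How would the two new bonds look at the saddle point? The forecaster mistook C1 for the more electrophilic carbon of the alkene, which is in fact C4, β to the aldehyde, and so reasoned that the unsubstituted end C6 would engage C1 readily. It reasoned that the bromine-bearing C2 and the trifluoromethyl-bearing C4 would keep their distance for want of room. C6-C1 was therefore expected to be the closer contact and C2-C4 the more distant one.

How high would the climb be? The forecaster argued that the aldehyde and trifluoromethyl groups should both pull electron density out of the alkene, which would help. It thought that the bromine would slightly deactivate the four-carbon chain, and that the difficult second bond would add to the cost. Judging the two forming distances on average, the forecaster pictured a central transition state.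

Now the optimised saddle point, where the reacting atoms form a ring of six atoms in an endo arrangement, with the aldehyde carbonyl s-cis to the C1-C4 double bond. It has a single imaginary frequency of 446i cm-1, and the path runs in one stage.

The distance at the methylene end comes next: the structure shows C6-C1 measuring 2.31 Å at the transition state. For this contact, the forecast of 2.15 Å for C6-C1 is 0.16 Å shorter than the calculated value.

At the substituted end the geometry has C2-C4 measuring 2.22 Å. The forecast of 2.45 Å for C2-C4 is 0.23 Å longer than the calculated value. The guess that C6-C1 would be the closer contact does not hold: C2-C4 is the shorter one.

The energy needs a convention: unless something else is named, an energy here is an electronic energy at B3LYP-D3(BJ)/def2-TZVP on geometries from B3LYP-D3(BJ)/def2-SVP in the gas phase, and a barrier is counted from the separated molecules. The climb comes out as a barrier in electronic energy above the separated molecules at B3LYP-D3(BJ)/def2-TZVP//B3LYP-D3(BJ)/def2-SVP in the gas phase that comes to 14.6 kcal/mol. Regarding its height, the blind forecast of 22.0 kcal/mol for the barrier in electronic energy above the separated molecules at B3LYP-D3(BJ)/def2-TZVP//B3LYP-D3(BJ)/def2-SVP in the gas phase lies 7.4 kcal/mol over the calculated value.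

What is left is the place of the saddle point between the two sides. A word on terms: by bond order is meant the Wiberg bond order in the IAO basis, by charge the IAO charge, at B3LYP-D3(BJ)/def2-SVP. In those terms, C6-C1 has covered 29% of the way to its product bond order at the transition state, and C2-C4 has covered 37% of the way to its product bond order. Over the pair, the two forming bonds have made 33% of their change in bond order on average. On the question of position, the blind forecast that the transition state would be central does not hold: this is an early transition state.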